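The ring of atoms in which the bonds change lies within the labelled reaction `COc1cccc([C:8](=[CH2:1])[CH2:3][O:2][C:5](OC)=[S:7])c1>>COc1cccc([C:8]([CH2:1][S:7][C:5](OC)=[O:2])=[CH2:3])c1`. The step drawn here, read from left to right, is a [3,3] rearrangement of an O-allylic thiono compound to the S-allylic thiolo compound, drawn as one step. That ring has six atoms: C1, C8, C3, O2, C5 and S7. The two ends of the allyl unit, C1 and C3, are separated by C8, and the two heteroatoms, O2 and S7, are separated by C5. In the reactant on the left, the allyl unit is attached to oxygen through C3, and O2 links it to the thiocarbonyl carbon C5. In the product on the right, the allyl unit is attached to sulfur through C1, and S7 links it to the carbonyl carbon C5. Both molecules are neutral and are built from the same atoms. On the product side S7-C1 is the new bond, and O2-C3 is gone. S7-C5 drops to a single bond and C5-O2 rises to a double bond. C8-C1 drops to a single bond and C3-C8 rises to a double bond. The methylene end of the alkene is C1 in the reactant and C3 in the product. C5 carries a methoxy group. C8 carries a benzene ring, and that ring bears a methoxy group meta to C8. C1 and C3 each bear two hydrogens.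

The two reaction energies told here are taken between the reactant and the product, each at its lowest located minimum, as the product side's energy less the reactant side's; in this class one molecule becomes another; energies, geometries and harmonic frequencies alike come from B3LYP-D3(BJ)/def2-SVP, gas phase. In electronic energy the reaction energy is -16.5 kcal/mol, with zero-point energy -17.2 kcal/mol: this step's correction comes to -0.7 kcal/mol. Every vibration keeps some energy even at absolute zero, its zero-point energy; as many molecules leave as entered, and what changes is how stiff the vibrations are. Taking every class together, over 14,077 computed steps in which one molecule becomes another, none larger than 26 non-hydrogen atoms, around a median of 0.0 kcal/mol, four in five of the corrections lie from -0.9 kcal/mol to +1.8 kcal/mol; so a step of no known class is estimated by its electronic reaction energy unchanged, with 1.8 kcal/mol as the margin. In this class by itself 344 steps are counted: a median correction of -0.8 kcal/mol, with four in five from -1.0 kcal/mol to -0.7 kcal/mol; the step told here stands at the upper end of that range. To estimate the reaction energy with zero-point energy of a further step of this class, take 0.8 kcal/mol off its electronic reaction energy and allow 0.2 kcal/mol, that range's farthest reach from its median; a margin here is on the correction alone, not on the reaction energy's own accuracy. This step by the coarser rule: -16.5 kcal/mol unchanged, against -17.2 kcal/mol from the calculation, a gap of 0.7 kcal/mol, inside that rule's margin of 1.8 kcal/mol. By the class's median, -16.5 kcal/mol less 0.8 kcal/mol, the estimate for this step is -17.3 kcal/mol: a gap of 0.1 kcal/mol to the computed -17.2 kcal/mol, inside the class's margin of 0.2 kcal/mol; on this step the class's rule is the closer of the two.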